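Student: What does this four-membered ring turn into when it comes apart, and which bonds are lost?

Tutor: Look at what sits on the reacting atoms in `C[N:6]1[C:4](=O)[CH2:7][C@@H:2]1c1ccoc1>>C[N:6]=[C:4]=O.c1cc([CH:2]=[CH2:7])co1`: a methyl group on N6, a carbonyl oxygen on C4, a furan ring and one hydrogen on C2, and two hydrogens on C7. As drawn, from left to right, this step is a [2+2] cycloreversion of a beta-lactam to an alkene and an isocyanate. The reactant `C[N:6]1[C:4](=O)[CH2:7][C@@H:2]1c1ccoc1` has a four-membered ring of N6, C4, C7 and C2, with N6 as the amide nitrogen and C4 as its carbonyl carbon. C2 is a stereocentre as drawn, and the furan ring is attached to it through the carbon next but one to the ring oxygen. The C7-C4 bond breaks, and the C2-N6 bond breaks. Two molecules stand on the right. One is methyl isocyanate, `C[N:6]=[C:4]=O`, where N6-C4 rises to a double bond and C4 carries two double bonds, one to N6 and one to oxygen. The other is the vinylfuran `[CH2:7]=[CH:2]c1ccoc1`, where C7-C2 rises to a double bond, with C7 as the methylene end. No pair of atoms is newly joined on the product side.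

Each reaction energy is taken between the separate, relaxed molecules of the two sides; the geometries come from B3LYP-D3(BJ)/def2-SVP and stay the same at both levels; the comparison is of electronic energies in the gas phase. This step's reaction energy is 16.7 kcal/mol at B3LYP-D3(BJ)/def2-SVP and 10.4 kcal/mol at B3LYP-D3(BJ)/def2-TZVP; that is a shift of -6.3 kcal/mol. Within the class, over 46 counted steps, the shift has a median of -6.6 kcal/mol, eight of ten from -7.4 kcal/mol to -6.4 kcal/mol; this step, one of those counted, lies over that span. Given a further step of the class, take 6.6 kcal/mol off its reaction energy at B3LYP-D3(BJ)/def2-SVP to estimate the one at B3LYP-D3(BJ)/def2-TZVP, usually to within 0.8 kcal/mol, as far as that span reaches from the median; what the margin covers is the shift's spread among the counted steps, not the error of either level. This step by the rule: 16.7 kcal/mol less 6.6 kcal/mol comes to 10.1 kcal/mol, against 10.4 kcal/mol at B3LYP-D3(BJ)/def2-TZVP; 0.3 kcal/mol apart, inside the margin; since the margin is the span's longer side, a step beyond the end nearer the median can still lie inside it.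

How often such an estimate holds was counted on some computed cases of the class; for further cases it may hold less often.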